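Question: for the reaction `C[C@H:1]([CH2:8]C#N)[O:6][CH:2]=[O:3]>>C/[CH:1]=[CH:8]\C#N.[O:6]=[CH:2][OH:3]`, which bonds change, between which atoms, and how high is its barrier?

The reactant `C[C@H:1]([CH2:8]C#N)[O:6][CH:2]=[O:3]` has a methyl group and the ester oxygen O6 on C1, and a cyano group on the neighbouring carbon C8; the products are `C/C=C\C#N` and `O=CO`.

As drawn, from left to right, this step is an ester pyrolysis (syn elimination of an acid from a carboxylic or carbonic ester).

The reactant is a formate ester. C1 is a stereocentre and bears four different groups: the methyl group, one hydrogen, O6 and C8. C8 is a methylene carbon that bears the cyano group and two hydrogens, and H8 is the one of these two that takes part in the reaction. O6 links C1 to the formyl carbon C2, and C2 bears one hydrogen and the carbonyl oxygen O3. The reacting atoms therefore run as a chain of six: H8, C8, C1, O6, C2, O3. The methyl group, the cyano group and the hydrogen on C2 stand on this chain as substituents.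

Two bonds break: H8-C8 breaks and C1-O6 breaks. One bond forms: H8-O3 is the new bond, and it joins the two ends of the chain. Three further bonds change their order. C8-C1 rises to a double bond, O6-C2 rises to a double bond, and C2-O3 drops to a single bond. At the saddle point these six reacting atoms form a ring of six atoms.

One molecule becomes two. The new alkene has the methyl group on C1 and the cyano group on C8, drawn on the same side of the double bond, and the stereocentre is gone. The other product is formic acid, in which O6 is now the carbonyl oxygen and O3 is the hydroxyl oxygen that bears the former H8.

Both barriers count from the reactant at its lowest located minimum, at B3LYP-D3(BJ)/def2-SVP, with geometries and harmonic frequencies of that level, as an ideal gas at 298.15 K and 1 atm; in this class one molecule passes through the saddle point. The Gibbs free energy of activation is the electronic barrier plus the changes in zero-point energy and thermal enthalpy, plus the entropy term, which is minus the temperature times the change in entropy. In electronic energy 41.3 kcal/mol, in free energy 36.9 kcal/mol: this reaction's correction comes to -4.4 kcal/mol. Over 208 counted reactions of the class: a median of -4.8 kcal/mol, -5.8 kcal/mol to -3.8 kcal/mol for four in five; here it lies inside that range. Among these reactions a correction of -4.8 kcal/mol brought the electronic barrier to the one in free energy, within a margin of 1.0 kcal/mol, in at least four cases in five. What the median correction gives here, 36.5 kcal/mol, misses the computed 36.9 kcal/mol by 0.4 kcal/mol: inside the margin.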